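I start with what is drawn. The dipole is `CC[N+:2](=[CH2:9])[O-:5]`. N2 carries an ethyl group, C9 is a methylene end, and O5 holds the negative charge. N2 holds the positive charge. The alkene is `C[C:3](C)=[CH:8]C(=O)C(F)(F)F`. C3 carries two methyl groups and no hydrogen. C8 carries one hydrogen and the trifluoroacetyl group. The two alkene ends are plainly different, and so are the two dipole ends.

That gives me a fork. I write down the first branch: `CC[N+:2](=[CH2:9])[O-:5].C[C:3](C)=[CH:8]C(=O)C(F)(F)F>>CC[N:2]1[CH2:9][C@@H:8](C(=O)C(F)(F)F)[C:3](C)(C)[O:5]1`. Here C9-C8 forms and O5-C3 forms. The ring of the product runs N2, C9, C8, C3, O5. I write down the second branch: `CC[N+:2](=[CH2:9])[O-:5].C[C:3](C)=[CH:8]C(=O)C(F)(F)F>>CC[N:2]1[CH2:9][C:3](C)(C)[C@@H:8](C(=O)C(F)(F)F)[O:5]1`. Here C9-C3 forms and O5-C8 forms. The ring of this product runs N2, C9, C3, C8, O5. On both branches C9-N2 drops to a single bond, and so does the alkene bond between C3 and C8. I name each branch by the atom that the trifluoroacetyl-bearing carbon ends up bonded to: carbon or oxygen. Each branch comes in two shapes, exo and endo. That makes four paths. At each transition state the reacting atoms form a ring of five atoms.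

What would one guess from the structures alone? The forecaster reasoned that O5 would be the nucleophilic end of the dipole. It reasoned that C3 would be the carbon best able to carry positive character. O5 should bond to C3, and C9 should then bond to C8. The forecaster expected that negative charge building up at C8 would spread into the carbonyl. The forecaster judged that the reversed pairing would force C9 onto the carbon with two methyl groups. Both paths with the trifluoroacetyl-bearing carbon at oxygen should lie above the other two. Within each pairing the forecaster expected exo below endo. The forecaster thought that the endo approach would bring the trifluoroacetyl group close to the ethyl group. That gap should be smaller than the gap between the pairings.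

Energies are given in electronic energy at ωB97M-V/def2-TZVP//B3LYP-D3(BJ)/def2-SVP in the gas phase and a barrier is counted from the separated molecules, unless something else is named.

The blind forecast that the barriers would rise in the order the exo trifluoroacetyl-bearing carbon at carbon path, the endo trifluoroacetyl-bearing carbon at carbon path, the exo trifluoroacetyl-bearing carbon at oxygen path and the endo trifluoroacetyl-bearing carbon at oxygen path does not hold: in rising order of the barrier in electronic energy above the separated molecules at ωB97M-V/def2-TZVP//B3LYP-D3(BJ)/def2-SVP in the gas phase: the endo trifluoroacetyl-bearing carbon at carbon path, 2.9 kcal/mol; the exo trifluoroacetyl-bearing carbon at carbon path, 5.8 kcal/mol; the endo trifluoroacetyl-bearing carbon at oxygen path, 10.7 kcal/mol; the exo trifluoroacetyl-bearing carbon at oxygen path, 11.9 kcal/mol.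

I take the two carbon paths as a pair. The barrier in electronic energy above the separated molecules at ωB97M-V/def2-TZVP//B3LYP-D3(BJ)/def2-SVP in the gas phase of the endo trifluoroacetyl-bearing carbon at carbon path lies 2.9 kcal/mol below that of the exo trifluoroacetyl-bearing carbon at carbon path. Within that pair, the endo trifluoroacetyl-bearing carbon at carbon path is favoured over the exo trifluoroacetyl-bearing carbon at carbon path, of the paths computed.

Now I cross the fork, keeping the shape. The barrier in electronic energy above the separated molecules at ωB97M-V/def2-TZVP//B3LYP-D3(BJ)/def2-SVP in the gas phase of the endo trifluoroacetyl-bearing carbon at carbon path lies 7.8 kcal/mol below that of the endo trifluoroacetyl-bearing carbon at oxygen path. Then I cross it and change the shape as well. The barrier in electronic energy above the separated molecules at ωB97M-V/def2-TZVP//B3LYP-D3(BJ)/def2-SVP in the gas phase of the endo trifluoroacetyl-bearing carbon at carbon path lies 9.0 kcal/mol below that of the exo trifluoroacetyl-bearing carbon at oxygen path.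

Next I ask how far the new bonds have come at each saddle point. I fix my yardstick: by bond order is meant the Wiberg bond order in the IAO basis, at B3LYP-D3(BJ)/def2-SVP.

I take the exo carbon path. C9-C8 stands at 34% of its change in bond order at the transition state of the exo trifluoroacetyl-bearing carbon at carbon path, and O5-C3 stands at 51% of its change in bond order. The two forming bonds have made 42% of their change in bond order on average. The same structure shows a synchronicity of 0.80 at the transition state of the exo trifluoroacetyl-bearing carbon at carbon path. The transition state of the exo trifluoroacetyl-bearing carbon at carbon path is central.

Now the endo carbon path. C9-C8 stands at 29% of its change in bond order at the transition state of the endo trifluoroacetyl-bearing carbon at carbon path, and O5-C3 stands at 60% of its change in bond order. At the transition state of the endo trifluoroacetyl-bearing carbon at carbon path, C9-C8 is less advanced than O5-C3. I note a synchronicity of 0.64 at the transition state of the endo trifluoroacetyl-bearing carbon at carbon path. The transition state of the endo trifluoroacetyl-bearing carbon at carbon path is central.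

I move to the other branch, exo shape. C9-C3 stands at 53% of its change in bond order at the transition state of the exo trifluoroacetyl-bearing carbon at oxygen path, and O5-C8 stands at 22% of its change in bond order. At the transition state of the exo trifluoroacetyl-bearing carbon at oxygen path, O5-C8 is less advanced than C9-C3. I note a synchronicity of 0.59 at the transition state of the exo trifluoroacetyl-bearing carbon at oxygen path. The transition state of the exo trifluoroacetyl-bearing carbon at oxygen path is early.

The endo oxygen path remains. C9-C3 stands at 55% of its change in bond order at the transition state of the endo trifluoroacetyl-bearing carbon at oxygen path, and O5-C8 stands at 20% of its change in bond order. At the transition state of the endo trifluoroacetyl-bearing carbon at oxygen path, C9-C3 is further along than O5-C8. I note a synchronicity of 0.53 at the transition state of the endo trifluoroacetyl-bearing carbon at oxygen path. The transition state of the endo trifluoroacetyl-bearing carbon at oxygen path is early.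

Now the reaction energies. In rising order of the reaction energy in electronic energy between the separate, relaxed molecules of the two sides at ωB97M-V/def2-TZVP//B3LYP-D3(BJ)/def2-SVP in the gas phase: the endo trifluoroacetyl-bearing carbon at carbon path, -32.6 kcal/mol, and the exo trifluoroacetyl-bearing carbon at carbon path, -32.6 kcal/mol, about the same; the exo trifluoroacetyl-bearing carbon at oxygen path, -28.8 kcal/mol, and the endo trifluoroacetyl-bearing carbon at oxygen path, -28.4 kcal/mol, about the same.

Does the reaction energy go along with the barrier here?

Among the four paths, in every pair that differs in both, the lower barrier in electronic energy above the separated molecules at ωB97M-V/def2-TZVP//B3LYP-D3(BJ)/def2-SVP in the gas phase goes with the lower reaction energy between the separate, relaxed molecules of the two sides; in two further pairs the barrier differs though the reaction energy does not.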